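`C[C@@:1](C1OCCO1)([CH2:5][CH:9]=[CH2:8])[CH:7]=[CH2:2]`

Look at C1: it is the position that varies here, and these groups are tried on it: dimethoxymethyl, trifluoromethoxy, propanoyl, the ring group of `[CH2:8]=[CH:9][CH2:5][C@:1](C)([CH:7]=[CH2:2])C1OCCO1`, pentafluoroethyl, methoxymethyl, trifluoroacetyl, acetoxymethyl, 3-furyl and fluoro. The rest of the molecule stays the same. C1 also carries a methyl group, a vinyl arm running through C7 to C2, and an allyl arm running through C5 and C9 to C8. Here is one member, drawn with its labels: `COC(OC)[C@:1](C)([CH2:5][CH:9]=[CH2:8])[CH:7]=[CH2:2]>>COC(OC)/[C:1](C)=[CH:7]/[CH2:2][CH2:8][CH:9]=[CH2:5]`.

What happens in every member? C8-C2 forms and C5-C1 breaks, and the reacting atoms form a ring of six atoms. C9-C5 rises to a double bond, and so does C1-C7. C8-C9 drops to a single bond, and so does C7-C2.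

Where does your group stand relative to all this? It stands on C1, one end of the bond that breaks, and C1 ends up in the new double bond to C7. Now sort the groups by the atom they bind to C1. Fluoro puts fluorine there, as in `C=CC[C@](C)(F)C=C`, and trifluoromethoxy puts oxygen there. All the others put carbon there: a carbonyl carbon in propanoyl and trifluoroacetyl, a carbon with two oxygens in dimethoxymethyl and in the ring group just drawn, a methylene with one oxygen in methoxymethyl and acetoxymethyl, a carbon with two fluorines in pentafluoroethyl, and a ring carbon in 3-furyl.

Two questions are open. How high is the barrier for each group? And which other quantity changes from member to member along with it?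

Start with the climb. What follows is electronic energy at ωB97M-V/def2-TZVP on geometries from B3LYP-D3(BJ)/def2-SVP in the gas phase wherever nothing else is named, with each barrier counted from the reactant at its lowest located minimum. Which barriers come lowest? The lowest barriers in electronic energy above the reactant at its lowest located minimum at ωB97M-V/def2-TZVP//B3LYP-D3(BJ)/def2-SVP in the gas phase in the series are about the same: 33.8 kcal/mol for the trifluoroacetyl member and 34.7 kcal/mol for the pentafluoroethyl member. Now set a carbon with two oxygens beside an oxygen bound straight to C1: the barrier in electronic energy above the reactant at its lowest located minimum at ωB97M-V/def2-TZVP//B3LYP-D3(BJ)/def2-SVP in the gas phase for the trifluoromethoxy member, 39.5 kcal/mol, is higher than that for the dimethoxymethyl member, 36.2 kcal/mol. Next, a carbonyl carbon beside the ring with two oxygens: the barrier in electronic energy above the reactant at its lowest located minimum at ωB97M-V/def2-TZVP//B3LYP-D3(BJ)/def2-SVP in the gas phase for the 1,3-dioxolan-2-yl member, 38.9 kcal/mol, is higher than that for the propanoyl member, 35.8 kcal/mol. For the 3-furyl ring and the fluorine, the barrier in electronic energy above the reactant at its lowest located minimum at ωB97M-V/def2-TZVP//B3LYP-D3(BJ)/def2-SVP in the gas phase for the fluoro member, 39.9 kcal/mol, is higher than that for the 3-furyl member, 36.7 kcal/mol. On a methylene with one oxygen the calculation arrives at a barrier of 38.5 kcal/mol in electronic energy above the reactant at its lowest located minimum at ωB97M-V/def2-TZVP//B3LYP-D3(BJ)/def2-SVP in the gas phase for the methoxymethyl member. Put an acetyl group on that oxygen and you have a barrier of 38.1 kcal/mol in electronic energy above the reactant at its lowest located minimum at ωB97M-V/def2-TZVP//B3LYP-D3(BJ)/def2-SVP in the gas phase for the acetoxymethyl member. Across all ten, the series spans a range of 6.1 kcal/mol between the lowest and the highest value of the barrier in electronic energy above the reactant at its lowest located minimum at ωB97M-V/def2-TZVP//B3LYP-D3(BJ)/def2-SVP in the gas phase in the series.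

Now the saddle point itself. The bond orders are of Wiberg's kind, in the IAO basis, at B3LYP-D3(BJ)/def2-SVP. Where on the path does it stand? The transition state is central in all ten members. Take the trifluoroacetyl member and ask about its two main bonds. C5-C1 is further along than C8-C2 at the transition state of the trifluoroacetyl member. How far has each come? C5-C1 has covered 59% of the way to its product bond order at the transition state of the trifluoroacetyl member, and C8-C2 has covered 35% of the way to its product bond order.

Turn now to the two ends of the reaction, group by group. With fluorine or oxygen straight on C1, you find a reaction energy of 0.4 kcal/mol in electronic energy between the separate, relaxed molecules of the two sides at ωB97M-V/def2-TZVP//B3LYP-D3(BJ)/def2-SVP in the gas phase for the fluoro member and a reaction energy of -1.6 kcal/mol in electronic energy between the separate, relaxed molecules of the two sides at ωB97M-V/def2-TZVP//B3LYP-D3(BJ)/def2-SVP in the gas phase for the trifluoromethoxy member. The two carbonyl groups come in at a reaction energy of -2.5 kcal/mol in electronic energy between the separate, relaxed molecules of the two sides at ωB97M-V/def2-TZVP//B3LYP-D3(BJ)/def2-SVP in the gas phase for the propanoyl member and a reaction energy of -5.7 kcal/mol in electronic energy between the separate, relaxed molecules of the two sides at ωB97M-V/def2-TZVP//B3LYP-D3(BJ)/def2-SVP in the gas phase for the trifluoroacetyl member. The carbons with two oxygens bring a reaction energy of -2.0 kcal/mol in electronic energy between the separate, relaxed molecules of the two sides at ωB97M-V/def2-TZVP//B3LYP-D3(BJ)/def2-SVP in the gas phase for the dimethoxymethyl member and a reaction energy of 0.3 kcal/mol in electronic energy between the separate, relaxed molecules of the two sides at ωB97M-V/def2-TZVP//B3LYP-D3(BJ)/def2-SVP in the gas phase for the 1,3-dioxolan-2-yl member. The methylene groups with one oxygen show a reaction energy of -0.7 kcal/mol in electronic energy between the separate, relaxed molecules of the two sides at ωB97M-V/def2-TZVP//B3LYP-D3(BJ)/def2-SVP in the gas phase for the methoxymethyl member and a reaction energy of -2.6 kcal/mol in electronic energy between the separate, relaxed molecules of the two sides at ωB97M-V/def2-TZVP//B3LYP-D3(BJ)/def2-SVP in the gas phase for the acetoxymethyl member. That leaves a reaction energy of -3.9 kcal/mol in electronic energy between the separate, relaxed molecules of the two sides at ωB97M-V/def2-TZVP//B3LYP-D3(BJ)/def2-SVP in the gas phase for the pentafluoroethyl member and a reaction energy of -3.3 kcal/mol in electronic energy between the separate, relaxed molecules of the two sides at ωB97M-V/def2-TZVP//B3LYP-D3(BJ)/def2-SVP in the gas phase for the 3-furyl member. Does the reaction energy go along with the barrier here?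

Among the ten members, in every pair that differs in both, the lower barrier in electronic energy above the reactant at its lowest located minimum at ωB97M-V/def2-TZVP//B3LYP-D3(BJ)/def2-SVP in the gas phase goes with the lower reaction energy between the separate, relaxed molecules of the two sides; in seven further pairs the barrier differs though the reaction energy does not.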